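Question: in `O=[C:9]=[C:6](Cl)Cl.CC[C:8]#[C:4]Cl>>CC[C:8]1=[C:4](Cl)[C:6](Cl)(Cl)[C:9]1=O`, what does exchanging the chloro group on C4 for the cyclopropyl group of `O=[C:9]=[C:6](Cl)Cl.CC[C:8]#[C:4]C1CC1>>CC[C:8]1=[C:4](C2CC2)[C:6](Cl)(Cl)[C:9]1=O` do to the barrier and to the transition state?

Answer: two bonds have to form, C6-C4 and C9-C8, and none has to break as drawn. Along the way C6-C9 drops to a single bond and C8-C4 drops from a triple to a double bond. The product carries a four-membered ring. The group that changes sits directly on C4, an atom that takes up one of the new bonds; the other partner and the ethyl group on C8 are identical in both reactions. Two things stay open. How high is the barrier for each member? And which of the new bonds, the one at C4 or the one at C8, answers to the exchange at the transition state?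

The setting, unless another is named: electronic energy, ωB97M-V/def2-TZVP//B3LYP-D3(BJ)/def2-SVP, the gas phase, with a barrier measured from the complex of the two partners. For this pair, in the calculation, going from the chloro member to the cyclopropyl member lowers the barrier in electronic energy above the complex of the two partners at ωB97M-V/def2-TZVP//B3LYP-D3(BJ)/def2-SVP in the gas phase by 7.7 kcal/mol, from 19.8 kcal/mol to 12.1 kcal/mol.

Now the transition states, one bond at a time. By bond order is meant the Wiberg bond order in the IAO basis, at B3LYP-D3(BJ)/def2-SVP. Start at the changed atom, with the bond that C4 itself takes up: C6-C4 at the transition state of the chloro member, 2.91 Å, and that bond at the transition state of the cyclopropyl member, 2.93 Å, are about the same. Then comes C9-C8, on the other carbon of the old triple bond: C9-C8 at the transition state of the cyclopropyl member, 1.84 Å, is longer than that bond at the transition state of the chloro member, 1.78 Å. Which new bond has come further in each member? C9-C8 is further along than C6-C4 at the transition state of the chloro member, and at the transition state of the cyclopropyl member, C9-C8 is further along than C6-C4. As for the two bonds jointly, on average the two forming bonds stand at 29% of their change in bond order at the transition state of the chloro member, while on average the two forming bonds stand at 24% of their change in bond order at the transition state of the cyclopropyl member. Where on the path does the transition state lie? The transition state is early in both members. How evenly do the two new bonds change? The synchronicity at the transition state of the chloro member, 0.31, is larger than that at the transition state of the cyclopropyl member, 0.23.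

Where does the step end? In the calculation, the reaction energy in electronic energy between the minima at the two ends of the path at ωB97M-V/def2-TZVP//B3LYP-D3(BJ)/def2-SVP in the gas phase for the cyclopropyl member, -54.3 kcal/mol, is higher than that for the chloro member, -58.9 kcal/mol. The calculation also carries the barriers at a second setting, and there the chloro member has a 15.6 kcal/mol barrier in electronic energy above the complex of the two partners at B3LYP-D3(BJ)/def2-SVP in the gas phase for the chloro member. The cyclopropyl member comes to a 9.4 kcal/mol barrier in electronic energy above the complex of the two partners at B3LYP-D3(BJ)/def2-SVP in the gas phase for the cyclopropyl member.

Does the barrier go along with the C9-C8 distance at the transition state?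

In this pair the lower barrier in electronic energy above the complex of the two partners at ωB97M-V/def2-TZVP//B3LYP-D3(BJ)/def2-SVP in the gas phase goes with the longer C9-C8 distance at the transition state.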